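Let us begin with what the forecaster could see, and what it could not. It saw the two drawn reactants, `O[CH3:3]` and `[H]/N=[CH:4]/[N:8](N)N`, and the two drawn products, `[H]/N=[CH:4]/[CH2:3]O` and `N[NH:8]N`. It was told which bonds change. It saw no energy, no distance and no bond order from any calculation.

Read the structures yourself. In the reactants C3 carries a hydroxyl group and H3, and C4 carries the imine nitrogen and N8. N8 bears two amino groups. In the products C3 is bonded to C4, and the former H3 sits on N8. What has to change? C3-C4 forms and H3-N8 forms; C3-H3 breaks and N8-C4 breaks. The four reacting atoms C3, H3, N8 and C4 make a ring of four atoms at the transition state.

How did the forecaster get from there to a barrier? The forecaster reasoned that a four-centre exchange of two single bonds with no polar handle should be costly. It reasoned that the hydrogen would have to be shared between a carbon and a nitrogen in a nearly square arrangement. The forecaster thought the substituents would bring only some relief. The hydroxyl group was expected to weaken the bond from C3 to H3 somewhat. N8 was thought to be a reasonable acceptor for the hydrogen. The forecaster judged that the bond from N8 to C4 should be a rather weak one. The forecaster also assumed that the two sides would lie close in energy.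

And the look of the transition state? With the two sides close in energy, the forecaster expected a central transition state. The forecaster pictured the hydrogen roughly equally shared between C3 and N8. Both bonds to H3 were expected to be stretched beyond their usual lengths.

The energies are electronic energies at B3LYP-D3/TZVP in the gas phase, each side as the set optimised it, each molecule on its own: the energies and the saddle point come from the RGD1 data set, which assigned the saddle point to this reaction with a trained classifier and reports no path followed from it at a DFT level. Ours are the bond orders (Wiberg, IAO basis) and the IAO charges, at B3LYP-D3(BJ)/def2-SVP on the set's geometries.

Now take the geometry one bond after the other, beginning with the bonds to the hydrogen. The optimised saddle point has a C3-H3 distance of 1.70 Å at the transition state. On this breaking bond: the forecast of 1.38 Å for C3-H3 was 0.32 Å too short. What about the other side of the hydrogen? There the structure shows an H3-N8 distance of 1.14 Å. The forecast of 1.32 Å for H3-N8 was 0.18 Å too long.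

The two bonds between heavy atoms complete the ring. You find a C3-C4 distance of 2.32 Å and an N8-C4 distance of 1.52 Å.

How far has each bond come, counted in bond order? For the two bonds to hydrogen, C3-H3 has made 76% of its change in bond order, and H3-N8 has made 64% of its change in bond order. For the two bonds at C4, C3-C4 has made 30% of its change in bond order, and N8-C4 has made 26% of its change in bond order. Set the pairs side by side: C3-H3 is further along than C3-C4 at the transition state, and at the transition state, H3-N8 is further along than N8-C4. The bond orders themselves say it in another form: the bond order of H3-N8 at the transition state, 0.58, is larger than that of C3-C4, 0.30. Likewise, the bond order of N8-C4 at the transition state, 0.85, is larger than that of C3-H3, 0.23.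

Where does that place the saddle point as a whole? Note that on average the four forming and breaking bonds stand at 49% of their change in bond order at the transition state. As to its position, the blind forecast that the transition state would be central holds: the saddle point is central.

Last come the energies. Between the two sides the calculation finds a reaction energy of 4.7 kcal/mol. At this level, the reaction is somewhat more uphill than the forecaster assumed in placing the two sides close in energy. For the way back you have a 62.7 kcal/mol reverse barrier above the separate products. And how high is the forward climb? It comes out as a 67.4 kcal/mol barrier above the separate reactants. Against that number, the blind forecast of 58.0 kcal/mol for the barrier was 9.4 kcal/mol too low.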